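`Fc1c(F)c(F)c(-c2ccc[n:6]c2)c(F)c1F.C[C:8](=[O:4])[O:2][OH:3]`

Notes to self on what "the barrier" means for one saddle point.

Start with the drawing. N6 is a ring nitrogen of a pyridine, with a hydrogen-bearing ring carbon on each side. One of those two carbons is joined to the carbon that carries a pentafluorophenyl ring, so that ring is not directly next to N6. On the other molecule, O3 carries H3 and is bonded to O2; O2 sits on C8, which has a methyl group and a double bond to O4. The reaction as drawn: `Fc1c(F)c(F)c(-c2ccc[n:6]c2)c(F)c1F.C[C:8](=[O:4])[O:2][OH:3]>>Fc1c(F)c(F)c(-c2ccc[n+:6]([O-:3])c2)c(F)c1F.C[C:8]([OH:4])=[O:2]`.

As drawn, from left to right, this step is an oxidation of a pyridine at nitrogen to its N-oxide by a peracid.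

Reading the two sides, N6-O3 forms, H3-O4 forms, O3-H3 breaks and O3-O2 breaks. C8-O4 drops to a single bond and O2-C8 gains double-bond character. The pyridine ends with a positive nitrogen and a negative oxygen, and the pentafluorophenyl ring is drawn alike on both sides.

How high is the barrier for all this? And which number deserves that name: does it move with the kind of energy, with the level, with the medium?

First the reference point: the level is ωB97M-V/def2-TZVP//B3LYP-D3(BJ)/def2-SVP in the gas phase and the energies are given in electronic energy, unless something else is named; a barrier is counted from the separated molecules. The calculation finds a barrier above the separated molecules, in electronic energy at ωB97M-V/def2-TZVP//B3LYP-D3(BJ)/def2-SVP in the gas phase that comes to 24.1 kcal/mol.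

Now the kinds of energy, one at a time. Zero-point energy is the vibrational energy that a molecule keeps even in its lowest vibrational state. Including it leaves a barrier above the separated molecules, in electronic energy with zero-point energy at ωB97M-V/def2-TZVP//B3LYP-D3(BJ)/def2-SVP in the gas phase that comes to 23.7 kcal/mol. Enthalpy brings a barrier above the separated molecules, in enthalpy at ωB97M-V/def2-TZVP//B3LYP-D3(BJ)/def2-SVP in the gas phase that comes to 23.9 kcal/mol. The next kind gives a barrier above the separated molecules, in free energy (harmonic, 1 atm) at ωB97M-V/def2-TZVP//B3LYP-D3(BJ)/def2-SVP in the gas phase that comes to 34.1 kcal/mol. Swapping the treatment of the low modes yields a barrier above the separated molecules, in free energy (low modes after Grimme, 1 atm) at ωB97M-V/def2-TZVP//B3LYP-D3(BJ)/def2-SVP in the gas phase that comes to 36.3 kcal/mol. Changing the standard state gives a barrier above the separated molecules, in free energy (harmonic, 1 M) at ωB97M-V/def2-TZVP//B3LYP-D3(BJ)/def2-SVP in the gas phase that comes to 32.2 kcal/mol. With both of those switches made, the saddle point shows a barrier above the separated molecules, in free energy (low modes after Grimme, 1 M) at ωB97M-V/def2-TZVP//B3LYP-D3(BJ)/def2-SVP in the gas phase that comes to 34.5 kcal/mol.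

Next, the same geometries at other levels. On the geometries optimised at B3LYP-D3(BJ)/def2-SVP, the saddle point's and those of the minima on both sides, the barrier in electronic energy above the separated molecules in the gas phase comes to 13.7 kcal/mol at B3LYP-D3(BJ)/def2-SVP, 25.9 kcal/mol at M06-2X/6-311+G(d,p), 18.8 kcal/mol at PBE0-D3(BJ)/def2-TZVP, 22.1 kcal/mol at ωB97X-D/def2-SVP and 24.1 kcal/mol at ωB97M-V/def2-TZVP.

Each level against the geometry's own, in turn. Set against B3LYP-D3(BJ)/def2-SVP, PBE0-D3(BJ)/def2-TZVP//B3LYP-D3(BJ)/def2-SVP raises the barrier, counted from the separated molecules, by 5.1 kcal/mol, both in electronic energy in the gas phase. Next, set against B3LYP-D3(BJ)/def2-SVP, ωB97X-D/def2-SVP//B3LYP-D3(BJ)/def2-SVP raises the barrier, counted from the separated molecules, by 8.4 kcal/mol, both in electronic energy in the gas phase. And set against B3LYP-D3(BJ)/def2-SVP, M06-2X/6-311+G(d,p)//B3LYP-D3(BJ)/def2-SVP raises the barrier, counted from the separated molecules, by 12.2 kcal/mol, both in electronic energy in the gas phase.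

Last, the continuum media. The barrier, counted from the separated molecules, falls by 5.3 kcal/mol on the way from the gas phase into a conductor-like polarizable continuum model of acetonitrile, at B3LYP-D3(BJ)/def2-SVP, in electronic energy. With the second acetonitrile model, the barrier, counted from the separated molecules, falls by 4.1 kcal/mol on the way from the gas phase into the SMD (solvation model based on density) continuum model of acetonitrile, at B3LYP-D3(BJ)/def2-SVP, in electronic energy. Toluene comes next: the barrier, counted from the separated molecules, falls by 2.8 kcal/mol on the way from the gas phase into a conductor-like polarizable continuum model of toluene, at B3LYP-D3(BJ)/def2-SVP, in electronic energy. With the second toluene model, the barrier, counted from the separated molecules, falls by 2.2 kcal/mol on the way from the gas phase into the SMD (solvation model based on density) continuum model of toluene, at B3LYP-D3(BJ)/def2-SVP, in electronic energy.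

Where does the step lead? The step has a -29.1 kcal/mol reaction energy between the minima at the two ends of the path, in electronic energy at B3LYP-D3(BJ)/def2-SVP in the gas phase. The step ends on a -26.3 kcal/mol reaction energy between the minima at the two ends of the path, in electronic energy at ωB97M-V/def2-TZVP//B3LYP-D3(BJ)/def2-SVP in the gas phase.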